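Let us start at the board with what the drawing gives us: `F[C:1]([CH:2]=[CH2:9])=[CH2:7].N#C[C:4](C#N)=[CH2:3]>>N#C[C:4]1(C#N)[CH2:9][CH:2]=[C:1](F)[CH2:7][CH2:3]1`. In `[CH2:9]=[CH:2][C:1](=[CH2:7])F` a fluorine sits on C1, and C1 is bonded to the methylene carbon C7 and to C2, which carries the methylene carbon C9. In `[CH2:3]=[C:4](C#N)C#N` two cyano groups sit on C4, next to the methylene carbon C3. Two bonds must form, C9-C4 and C7-C3, and a six-membered ring closes in `N#C[C:4]1(C#N)[CH2:9][CH:2]=[C:1](F)[CH2:7][CH2:3]1`. C2-C1 rises to a double bond, while C9-C2, C1-C7 and C4-C3 each drop to a single bond.

As drawn, from left to right, this step is a Diels-Alder reaction.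

So what do we write down as the barrier of this step? How high is the saddle point over the starting molecules? What becomes of that height as we change the kind of energy? And what becomes of it when we move the zero?

What follows is electronic energy at ωB97M-V/def2-TZVP on geometries from B3LYP-D3(BJ)/def2-SVP in the gas phase, with each barrier counted from the separated molecules, wherever nothing else is named. On that footing the calculation gives a barrier of 14.1 kcal/mol in electronic energy above the separated molecules at ωB97M-V/def2-TZVP//B3LYP-D3(BJ)/def2-SVP in the gas phase.

Now we go through the kinds of energy in turn. Next on the board comes a barrier of 15.6 kcal/mol in electronic energy with zero-point energy above the separated molecules at ωB97M-V/def2-TZVP//B3LYP-D3(BJ)/def2-SVP in the gas phase. With enthalpy we write a barrier of 15.1 kcal/mol in enthalpy above the separated molecules at ωB97M-V/def2-TZVP//B3LYP-D3(BJ)/def2-SVP in the gas phase. Harmonic free energy brings us to a barrier of 27.7 kcal/mol in free energy (harmonic, 1 atm) above the separated molecules at ωB97M-V/def2-TZVP//B3LYP-D3(BJ)/def2-SVP in the gas phase.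

The treatment of low modes after Grimme places each vibration's entropy between that of a harmonic oscillator and that of a free rotor, closer to the rotor the softer the vibration, while zero-point energy and enthalpy stay harmonic. With that treatment the computed value is a barrier of 28.4 kcal/mol in free energy (low modes after Grimme, 1 atm) above the separated molecules at ωB97M-V/def2-TZVP//B3LYP-D3(BJ)/def2-SVP in the gas phase.

The standard state comes last, and for the harmonic treatment we now write a barrier of 25.8 kcal/mol in free energy (harmonic, 1 M) above the separated molecules at ωB97M-V/def2-TZVP//B3LYP-D3(BJ)/def2-SVP in the gas phase. The low-mode treatment carries a barrier of 26.5 kcal/mol in free energy (low modes after Grimme, 1 M) above the separated molecules at ωB97M-V/def2-TZVP//B3LYP-D3(BJ)/def2-SVP in the gas phase.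

Now we move the zero to the complex that the two partners form, and there we find a barrier of 17.0 kcal/mol in electronic energy above the complex of the two partners at ωB97M-V/def2-TZVP//B3LYP-D3(BJ)/def2-SVP in the gas phase. The harmonic free energy on this zero stands at a barrier of 20.8 kcal/mol in free energy (harmonic, 1 M) above the complex of the two partners at ωB97M-V/def2-TZVP//B3LYP-D3(BJ)/def2-SVP in the gas phase.

How far apart do the two zeros lie? Counted from the complex of the two partners the barrier in electronic energy at B3LYP-D3(BJ)/def2-SVP in the gas phase is 3.9 kcal/mol higher than counted from the separated molecules. One caution: in a basis of this size each partner borrows the other's basis functions once the two are close, which lowers the complex and the transition state by a few kcal/mol against the separated molecules (basis-set superposition).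

Now to where the step leads. The step has a -44.2 kcal/mol reaction energy in electronic energy between the minima at the two ends of the path at ωB97M-V/def2-TZVP//B3LYP-D3(BJ)/def2-SVP in the gas phase. The same path has a -40.3 kcal/mol reaction energy in electronic energy between the minima at the two ends of the path at B3LYP-D3(BJ)/def2-SVP in the gas phase.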